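`CC1(C)[C@@H]2C[C@H]1c1nc(O)[c:1]([C:6]#N)[c:5](-[c:4]3[c:2]([Cl:3])cc(Cl)c[cH:7]3)[c:9]1[CH2:10]2`

A: The part that moves is C5-C4, the bond joining a pyridine ring with a hydroxyl group to a dichlorophenyl ring. Here is the drawing.

`CC1(C)[C@@H]2C[C@H]1c1nc(O)[c:1]([C:6]#N)[c:5](-[c:4]3[c:2]([Cl:3])cc(Cl)c[cH:7]3)[c:9]1[CH2:10]2`

B: The pyridine ring also carries a fused, bridged carbon frame with a pair of methyl groups on one carbon, and the other chlorine sits para to C4. What happens at the bond?

A: The step is a rotation about the bond between two aromatic rings, by way of the flat form.

B: What stands beside the bond?

A: Next to the axis, C2 bears a chlorine, C7 bears a hydrogen, C9 belongs to a fused ring and C1 bears a cyano group.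

B: Where do the numbers come from?

A: The source is the neural network potential OrbMol v2.

B: Which way through the plane does the path take?

A: Going through the plane brings C9 past C7 and C1 past C2.

B: The forecaster, reading the drawing alone, reasoned that with both edges of the pyridine ring blocked and a chlorine on the other ring, the minimum should stand close to perpendicular, with conjugation gaining too little to compete and a slight lean away from the chlorine. In the flat form on this path it saw Cl3 sliding past the cyano carbon C6 while H7 passes the methylene bearing H10, and it judged the chlorine contact the dominant one. The cyano group, it thought, is slim and linear and can bend away a little, less obstructive than a methyl group, though the neighbouring hydroxyl limits its retreat. It took the methylene contact as milder yet significant, held within the fused bicyclic framework with no way to rotate its hydrogens aside. It pictured the transition state relieving strain by bending C5-C4, widening angles and puckering both rings, with the ortho pairs sharing the distortion. It then compared this biaryl with one carrying moderate ortho groups to set its barrier, and it judged this passage, chlorine against slim cyano, the easier of the ways through the plane.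

A: How far did the rings turn in the calculation?

B: The twist of one ring against the other is about 80° before the turn, 11° at the saddle point and about 80° after the turn. For the twist at the start the guess, 80°, equals what was computed. The dihedral angle C9-C5-C4-C2 measures 173° at the saddle point.

A: What happens at the edge carrying the methylene?

B: At the saddle point, where C9 meets C7, H10···H7 is down to 1.67 Å.

A: And at the edge carrying the chlorine?

B: On the edge where C1 faces C2, the closest contact at the saddle point is C6···Cl3 at 2.75 Å.

A: How did the bonds at the axis respond?

B: Before the turn C5-C4 is 1.49 Å, at the saddle point 1.51 Å, after the turn 1.49 Å. At the saddle point the angle C5-C4-C7 comes to 116°; it is 120° before the turn and 120° after the turn.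

A: What did the turn cost?

B: The measure is electronic energy in the gas phase, the zero the starting form, save where noted. The molecule makes a climb of 39.6 kcal/mol in electronic energy to the saddle point, and the same turn carries a free energy barrier of 40.6 kcal/mol (298 K, Grimme). Only one starting conformer was followed.

A: And the forecast's figure?

B: The guess for the barrier, 19.0 kcal/mol, lay 20.6 kcal/mol too low.

A: Does that cover both ways through the plane?

B: Only this passage was computed, not the one that brings C9 past C2.

A: How do the ends compare?

B: The two minima lie 0.3 kcal/mol apart in electronic energy, too little to call one the lower. In free energy the end lies at 0.3 kcal/mol against the start.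

A: And what level does the source imitate?

B: The potential stands in for ωB97M-V/def2-TZVPD.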